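Bonds to make and break in `CC(C)CC[CH:2]=[O+:6][BH3-:8]>>CC(C)CC[CH2:2][O:6][BH2:8]`: H8-C2 forms, B8-H8 breaks. As drawn, from left to right, this step is a hydride shift from boron to carbon in the Lewis adduct of a borane and a carbonyl compound. Reactant first: an aldehyde bound through its oxygen, O6, to boron B8, which carries three hydrogens, H8 among them. As drawn, O6 has a formal plus charge and B8 a formal minus charge. C2 is the aldehyde carbon: it carries one hydrogen, a double bond to O6, and a saturated chain of two methylene groups ending in a carbon with two methyl groups. C2-O6 drops to a single bond. The product is an alkoxyborane, with no formal charges. B8 keeps two hydrogens, and C2 is now a methylene carbon bearing the former H8, its original hydrogen and the chain. Barriers are heights above the reactant at its lowest located minimum; the level is B3LYP-D3(BJ)/def2-SVP throughout, and the kind of energy is electronic; the structures are the gas-phase ones throughout, and a solvent model is laid on them in single-point calculations. From the gas phase to a conductor-like polarizable continuum model of toluene this step's barrier goes from 16.2 kcal/mol to 17.8 kcal/mol; that makes a shift of +1.6 kcal/mol. In the class as counted, 257 steps, the barrier shifts by a median of +1.5 kcal/mol, in eight of ten steps by +1.1 kcal/mol to +1.9 kcal/mol; this step belongs to those counted and lies within that span. Turning to a further step of this class, the class's rule gives that step's barrier in the conductor-like model of toluene as the one in the gas phase plus 1.5 kcal/mol; the margin on that is 0.4 kcal/mol, the farthest that the span runs from its median; that margin is on the change of medium alone. Worked through for this step, 16.2 kcal/mol plus 1.5 kcal/mol equals 17.7 kcal/mol; computed in the conductor-like model of toluene, the barrier is 17.8 kcal/mol; the two lie 0.1 kcal/mol apart, inside the margin; without the 1.5 kcal/mol of the rule the gap is 1.6 kcal/mol.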